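`CCC[N+:6]([BH-:4](C)C)=[C:1](C)C`

Two methyl groups sit on C1, two more sit on B4, and a propyl group sits on N6 in the step drawn as `CCC[N+:6]([BH-:4](C)C)=[C:1](C)C>>CCC[N:6]([B:4](C)C)[CH:1](C)C`. The step drawn here, read from left to right, is a hydride shift from boron to carbon in the Lewis adduct of a borane and an imine. The step starts from the Lewis adduct of the borane and the imine, and the B-N bond stays; the saddle point and the path are computed here for that adduct alone, in the gas phase. In the reactant, N6 carries a formal positive charge and B4 a formal negative one. N6 has three neighbours, namely the propyl group, B4 and C1, and its link to C1 is drawn double. B4 has four neighbours: N6, its two methyl groups and H4. C1 has three, N6 and its two methyl groups, and bears no hydrogen. H4 stands three bonds from C1, along the chain through B4 and N6. Between the two drawings H4 passes from B4 to C1: the H4-C1 bond forms, the B4-H4 bond breaks, and C1-N6 drops to a single bond. In the product no atom carries a formal charge. B4 has three neighbours there, N6 and its two methyl groups, and C1 has four: N6, its two methyl groups and the former H4. As its zero a barrier has the reactant at its lowest located minimum; one level serves throughout, B3LYP-D3(BJ)/def2-SVP, and the energies are electronic; no structure was relaxed in a solvent model: each such model acts on the gas-phase geometries as they are. For this step the calculation gives a barrier of 25.4 kcal/mol in the gas phase and of 26.6 kcal/mol in a conductor-like polarizable continuum model of toluene, and the shift is +1.2 kcal/mol. Among the steps counted for the class, 108 in all, the barrier shifts by a median of +1.4 kcal/mol, in eight of ten steps by +1.0 kcal/mol to +1.8 kcal/mol; this step belongs to those counted and lies within that span. If a further step of this class is in question, the barrier in the conductor-like model of toluene is estimated as the one in the gas phase plus 1.4 kcal/mol, in most cases within 0.4 kcal/mol (so far does the span reach from its median); that margin is on the change of medium alone. With this step's own numbers the rule reads 25.4 kcal/mol plus 1.4 kcal/mol, or 26.8 kcal/mol; in the conductor-like model of toluene the calculation finds 26.6 kcal/mol; the gap, 0.2 kcal/mol, lies inside the margin; the barrier in the gas phase, left as it is, lies 1.2 kcal/mol from the value computed in the conductor-like model of toluene.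

How often such an estimate holds was counted on some computed cases of the class; for further cases it may hold less often.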